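Start with what sits on the reacting atoms in `C[N:5]=[N+:3]=[N-:2].CC(C)O[CH:7]=[C:4](C)C>>CC(C)O[C@H:7]1[N:5](C)[N:3]=[N:2][C:4]1(C)C`. C7 carries one hydrogen and the oxygen of the isopropoxy group, and C4 carries two methyl groups. On the other side, N5 carries a methyl group, N3 is drawn with a positive formal charge, and the terminal N2 is drawn with a negative one. The step drawn here, read from left to right, is a 1,3-dipolar cycloaddition of an azide to an alkene. Partner A is `C[N:5]=[N+:3]=[N-:2]`, which bears N2, N3 and N5, and partner B is `C[C:4](C)=[CH:7]OC(C)C`, which bears C4 and C7.

What has to happen? Two bonds form, N5-C7 and N2-C4. C7-C4 drops to a single bond, and so does N5-N3. The product contains a ring of five atoms.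

What could one foresee from these structures alone? The forecaster reasoned that the isopropoxy oxygen on C7 would push electron density onto C4. It thought that C4 would be the nucleophilic end of the alkene and N2 the electrophilic end of the azide, so N2-C4 should be further along than N5-C7 at the transition state. The forecaster expected N2-C4 to be the shorter of the two contacts there. The forecaster judged that the oxygen would lower the barrier and that the two methyl groups on C4 would raise it.

Those are claims, and each needs its own test. How long are the new bonds at the saddle point? The optimised structure has lengths of 2.29 Å for N5-C7 and 2.01 Å for N2-C4 at the transition state. The forecast of 2.32 Å for N5-C7 was 0.03 Å too long, which counts as a hit. The forecast of 2.10 Å for N2-C4 was 0.09 Å too long, which counts as a hit.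

Distances alone need a yardstick. For progress along each bond, by bond order is meant the Wiberg bond order in the IAO basis, by charge the IAO charge, at B3LYP-D3(BJ)/def2-SVP. N5-C7 stands at 26% of its change in bond order at the transition state, and N2-C4 stands at 45% of its change in bond order. Now the sequence of the two new bonds. The blind forecast that N2-C4 would be further along than N5-C7 at the transition state holds: at the transition state, N5-C7 is less advanced than N2-C4. Along the path N2-C4 changes before N5-C7.

And the bonds that lose order? The saddle point has C7-C4 with a bond order of 1.38 at the transition state and N5-N3 with a bond order of 1.41. Where does this point lie between the two ends? The two forming bonds have made 35% of their change in bond order on average, and this is an early transition state. Is there any intermediate to look for? The path runs in one stage.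

Only now do energies enter. For these, the setting, unless another is named: electronic energy, ωB97M-V/def2-TZVP//B3LYP-D3(BJ)/def2-SVP, the gas phase, with a barrier measured from the complex of the two partners. How high is the barrier, level by level? One set of structures, the saddle point and the minima on both sides as optimised at B3LYP-D3(BJ)/def2-SVP, gives a barrier in electronic energy above the complex of the two partners in the gas phase of 19.8 kcal/mol at B3LYP-D3(BJ)/def2-SVP, 20.1 kcal/mol at B3LYP/6-31G(d), 24.1 kcal/mol at M06-2X/6-31G(d), 23.6 kcal/mol at ωB97X-D/def2-SVP and 24.7 kcal/mol at ωB97M-V/def2-TZVP. The blind forecast of 22.0 kcal/mol for the barrier in electronic energy above the complex of the two partners at ωB97M-V/def2-TZVP//B3LYP-D3(BJ)/def2-SVP in the gas phase was 2.7 kcal/mol too low.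

What does it cost to bend each partner into shape? The electronic distortion energy of partner B at B3LYP-D3(BJ)/def2-SVP in the gas phase, 10.7 kcal/mol, is smaller than that of partner A, 25.6 kcal/mol. Against that bill stands an electronic interaction energy of -22.9 kcal/mol between the two distorted partners at the transition state at B3LYP-D3(BJ)/def2-SVP in the gas phase.

One question remains: where does the step end? The path closes with a reaction energy that comes to -30.0 kcal/mol between the minima at the two ends of the path, in electronic energy at ωB97M-V/def2-TZVP//B3LYP-D3(BJ)/def2-SVP in the gas phase.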